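What becomes of this amino aldehyde when it splits into two molecules, and what margin do I keep on a further step of its kind?

Let us read the groups on the reacting atoms straight off the drawing, which shows one molecule going to two: `N[C@@H:4]([CH:1]=O)[CH2:3]O>>N/[CH:4]=[CH:3]/O.O=[CH2:1]`. The bonds that change in this step: a carbon-hydrogen bond forms, a carbon-carbon bond breaks, a carbon-hydrogen bond breaks and a carbon-carbon single bond becomes a double bond; the members of its class, steps that start from one molecule, drawn from two public data sets and recomputed here, share this pattern. Membership goes by the changing bonds and by which of them share an atom, not by what else the molecule bears; the largest member has 10 non-hydrogen atoms.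

The reactant is a chain of three carbons. C4 stands in the middle of the chain as a stereocentre, and it bears the amino group, one hydrogen, C1 and C3. C1 is the aldehyde carbon, with its carbonyl oxygen and its own hydrogen. C3 is a methylene carbon at the other end of the chain, and it bears the hydroxyl group and two hydrogens, one of them H3.

Now the changes. H3 passes from one end of the chain to the other: C3-H3 breaks and C1-H3 forms. C4-C1 breaks, which cuts the aldehyde carbon from the chain, and C4-C3 rises to a double bond. At the saddle point, C1, H3, C3 and C4 form a ring of four atoms.

Two molecules come out. C1 now bears the former H3 beside its own hydrogen and its oxygen, as formaldehyde, `C=O`. The new double bond joins C4, which bears the amino group and one hydrogen, to C3, which bears the hydroxyl group and one hydrogen, in `N/C=C/O`.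

In this class one molecule passes through the saddle point; its barriers here are measured from the minimum at the reactant end of the path, at B3LYP-D3(BJ)/def2-SVP, on that level's own geometries and harmonic frequencies, the gas ideal at 1 atm, 298.15 K. A free energy of activation holds more than the electronic barrier: the changes in zero-point energy and thermal enthalpy, and the entropy change times minus the temperature. This step's barrier goes from 64.0 kcal/mol in electronic energy to 62.1 kcal/mol in free energy: by -1.9 kcal/mol. -3.1 kcal/mol is the median correction over 270 of the class's steps, and -6.1 kcal/mol to -2.0 kcal/mol holds four in five of them; the step told here lies over that range. Taking 3.1 kcal/mol off the electronic barrier of each of these steps gave the one in free energy to within 3.0 kcal/mol in at least four cases in five: the margin to keep. Tried on this step: 64.0 kcal/mol with 3.1 kcal/mol taken off comes to 60.9 kcal/mol; the calculation gives 62.1 kcal/mol: 1.2 kcal/mol off, inside the margin; the margin is the greater distance from the median to an end of the range, so a step past the end nearer the median may still fall inside it.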